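A: How high is the barrier when this molecule changes shape?

B: Begin with the drawing. `c1c(noc1CN(C)[C:1]([CH:7]1[CH2:8][CH2:4][NH:6][CH2:3][CH2:5]1)=O)-c1ccccc1Cl`

A: Which part moves?

B: The saturated ring C5-C3-N6-C4-C8-C7 moves, with N6 carrying H6 and C7 carrying the amide carbon C1. What happens here is a piperidine ring passing out of its chair. The amide nitrogen on C1 holds a methyl group and a methylene arm leading to an isoxazole ring, and that ring bears a chlorophenyl group. The structures and energies come from OrbMol v2 (a neural network potential). In the chair, H6 on N6 is axial and C1 on C7 is equatorial. A chair lies at the start and a twist-boat at the end.

A: Give me the blind forecast first.

B: The forecaster took the ring for a cousin of cyclohexane, with a crest like a half-chair where a stretch of ring torsions was forced towards eclipsing, and a twist-boat end that kept some torsional strain and flagpole-type crowding. N6 carried only H6 and a lone pair, and the forecaster judged that fewer eclipsing contacts offset the shorter carbon–nitrogen bonds, which put the crest a little below the carbocyclic value. H6 began axial, marginally less favourable than equatorial, and that lifted the starting minimum and trimmed both energies a little. C1 began equatorial and could stay pseudo-equatorial, which kept the amide penalty small, and the methyl, the isoxazole arm and the far aryl chloride were treated as spectators. In a boat-like shape H6 could lean towards the carbonyl oxygen for a weak hydrogen bond, and the forecaster gave the end point a modest credit, as the twist geometry only partly allowed it. The forecaster then committed to a crest under the carbocyclic value and an end point trimmed by these effects.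

A: Now the calculation.

B: The potential mimics ωB97M-V/def2-TZVPD.

A: On which energy scale do we read it?

B: Barriers start from the starting form, in gas-phase electronic energy. The path passes through a saddle point 11.1 kcal/mol above the start. The barrier is that of one initial conformer. The guess for the barrier, 10.0 kcal/mol, lay 1.1 kcal/mol too low.

A: And the end of the path?

B: The second minimum sits 5.0 kcal/mol above the first. For the end minus the start the guess stood at 4.6 kcal/mol, 0.4 kcal/mol too low. The path also carries 6.1 kcal/mol for the reverse step.

A: What do N6 and the ring do along the way?

B: The angle sum at N6 reads 349° at the top of the barrier, against about 330° in the chair and about 335° in the twist-boat. In the chair the total pucker of the ring is 0.55 Å, at the top of the barrier 0.60 Å, in the twist-boat 0.81 Å.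

A: Where does this step stop?

B: The step stops before the inverted chair, which was not computed.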